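How much does the barrier of this step depend on the level of theory?

Let us begin with the drawing: `Br/[CH:2]=[CH:5]/[CH:7]=[CH2:6].c1cncc(C[CH:3]=[O:4])c1>>Br[C@@H:2]1[CH:5]=[CH:7][CH2:6][C@H:3](Cc2cccnc2)[O:4]1`. Bromine sits on C2, one end of the chain C2, C5, C7, C6. The other end, C6, is a bare methylene end. In the second molecule, C3 is the carbon of an aldehyde group and O4 is its oxygen. A methylene linker joins C3 to a ring of six atoms that holds one nitrogen. Two bonds form, C6-C3 and C2-O4. The drawn product is a ring of six atoms, with bromine on C2 and the linker on C3. C5-C2, C6-C7 and C3-O4 each drop to a single bond, and C7-C5 rises to a double bond.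

The step drawn here, read from left to right, is a hetero-Diels-Alder reaction of a diene with a heterodienophile.

At the saddle point the reacting atoms form a ring of six atoms, and the shape is endo. That saddle point and the minima on both sides were optimised at B3LYP-D3(BJ)/def2-SVP, and every other level is a single point on those geometries.

What does each other level do to the barrier of this one saddle point? Which way does each shift go, and how far? One convention comes ahead of the answers: unless the sentence names something else, read every energy as electronic energy at B3LYP-D3(BJ)/def2-SVP in the gas phase and every barrier as measured from the separated molecules.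

The opening case keeps the basis set of the geometry's own level: with B3LYP-D3(BJ)/def2-SVP as the reference, B3LYP/def2-SVP//B3LYP-D3(BJ)/def2-SVP gives a barrier, counted from the separated molecules, that is 12.6 kcal/mol higher, in electronic energy in the gas phase. Next comes a different method name on that same basis set: with B3LYP-D3(BJ)/def2-SVP as the reference, ωB97X-D/def2-SVP//B3LYP-D3(BJ)/def2-SVP gives a barrier, counted from the separated molecules, that is 3.5 kcal/mol higher, in electronic energy in the gas phase. The third case changes the basis set as well: with B3LYP-D3(BJ)/def2-SVP as the reference, ωB97M-V/def2-TZVP//B3LYP-D3(BJ)/def2-SVP gives a barrier, counted from the separated molecules, that is 6.3 kcal/mol higher, in electronic energy in the gas phase.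

Now for the barriers themselves. The reference for all three shifts is a barrier of 15.7 kcal/mol at B3LYP-D3(BJ)/def2-SVP in the gas phase, in electronic energy, above the separated molecules. For the opening case the calculation has a barrier of 28.3 kcal/mol at B3LYP/def2-SVP//B3LYP-D3(BJ)/def2-SVP in the gas phase, in electronic energy, above the separated molecules. The second case comes to a barrier of 19.2 kcal/mol at ωB97X-D/def2-SVP//B3LYP-D3(BJ)/def2-SVP in the gas phase, in electronic energy, above the separated molecules. The third case comes to a barrier of 22.0 kcal/mol at ωB97M-V/def2-TZVP//B3LYP-D3(BJ)/def2-SVP in the gas phase, in electronic energy, above the separated molecules.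

And the whole step, from the two starting molecules to the ring `Br[C@@H]1C=CC[C@H](Cc2cccnc2)O1`? The reference level has a reaction energy of -32.5 kcal/mol at B3LYP-D3(BJ)/def2-SVP in the gas phase, in electronic energy, between the separate, relaxed molecules of the two sides. The opening case has a reaction energy of -23.5 kcal/mol at B3LYP/def2-SVP//B3LYP-D3(BJ)/def2-SVP in the gas phase, in electronic energy, between the separate, relaxed molecules of the two sides. The second case has a reaction energy of -36.3 kcal/mol at ωB97X-D/def2-SVP//B3LYP-D3(BJ)/def2-SVP in the gas phase, in electronic energy, between the separate, relaxed molecules of the two sides. The third case has a reaction energy of -31.7 kcal/mol at ωB97M-V/def2-TZVP//B3LYP-D3(BJ)/def2-SVP in the gas phase, in electronic energy, between the separate, relaxed molecules of the two sides.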